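Bonds to make and break in `C/[N+:6]([CH2-:1])=[CH:7]\C#N.CO/[CH:8]=[CH:2]/C>>CO[C@H:8]1[CH2:1][N:6](C)[C@H:7](C#N)[C@@H:2]1C`: C7-C2 and C1-C8 form, and no bond breaks outright. The step drawn here, read from left to right, is a 1,3-dipolar cycloaddition of an azomethine ylide to an alkene. Left side, the ylide: its reacting ends are C1 and C7, with N6 between them. C1 is a methylene end with the formal minus charge. N6 has the formal plus charge and a methyl group, and it is double-bonded to C7, which carries one hydrogen and the cyano group. Left side, the alkene: C8 and C2 are its doubly bonded carbons. C8 carries the methoxy group and one hydrogen, C2 the methyl group and one hydrogen. Right side: one molecule, a saturated five-membered ring running C8, C1, N6, C7, C2 and back to C8. C2-C8 drops to a single bond, and the carbon-nitrogen double bond of the ylide is a single bond on this side as well. N6 and C1 carry no formal charge here, and C1 is a ring methylene. C7, C2 and C8 are drawn as stereocentres, holding the cyano, methyl and methoxy groups. Only the level of the energy changes: the geometries are those of B3LYP-D3(BJ)/def2-SVP; the energies are electronic, in the gas phase; by reaction energy is meant the difference between the separate, relaxed molecules of the two sides. This step's reaction energy reads -57.3 kcal/mol at M06-2X/def2-TZVP and -62.6 kcal/mol at ωB97M-V/def2-TZVP; the shift is -5.3 kcal/mol. Within the class, over 449 counted steps, the same change of level shifts the reaction energy by -4.5 kcal/mol in the median, by -5.3 kcal/mol to -3.6 kcal/mol in eight of ten; among those counted, this step lies at the lower end of that span. With a further step of this class in hand, the estimate of the reaction energy at ωB97M-V/def2-TZVP is the value at M06-2X/def2-TZVP less 4.5 kcal/mol, usually to within 0.9 kcal/mol (how far the span above reaches from its median); that margin is on the change of level alone. For this step the rule yields -57.3 kcal/mol less 4.5 kcal/mol, that is -61.8 kcal/mol, where ωB97M-V/def2-TZVP gives -62.6 kcal/mol, 0.8 kcal/mol away, inside the margin.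

How often such an estimate holds was counted on some computed cases of the class; for further cases it may hold less often.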